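Consider the structures as drawn: `COC(=O)c1ccc([C@H:9]2[CH2:6][C:1](OC)=[N:2]2)cc1>>COC(=O)c1ccc(/[CH:9]=[N:2]/[C:1](OC)=[CH2:6])cc1`. The reactant holds a ring of four atoms, three of them carbon and one nitrogen. C9 carries one hydrogen and a benzene ring, and the para position of that benzene ring bears the methyl ester group. C6 is a methylene group lying between C9 and C1. C1 carries the methoxy group and is joined to N2 by a double bond. N2 carries no group outside the ring.

The step drawn here, read from left to right, is a four-electron ring opening of a 1-azetine.

Reading the two sides against each other, C6-C9 breaks. C6-C1 rises to a double bond, N2-C9 rises to a double bond, and C1-N2 drops to a single bond. The product is an open chain: the aryl carbon C9 is doubly bound to N2, N2 is singly bound to C1, and C1 still holds the methoxy group and now ends in a methylene end at C6.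

How high is the saddle point that separates these two structures? From which minimum is that height counted? What becomes of the number when the same geometries are taken to other levels? And where does the step end in energy?

Throughout, energies are given in electronic energy at ωB97M-V/def2-TZVP//B3LYP-D3(BJ)/def2-SVP in the gas phase, unless something else is named, and a barrier is counted from the reactant at its lowest located minimum. For this ring opening the calculation gives a barrier in electronic energy above the reactant at its lowest located minimum at ωB97M-V/def2-TZVP//B3LYP-D3(BJ)/def2-SVP in the gas phase that comes to 34.4 kcal/mol.

Only one molecule enters the step, and the minimum at the reactant end of the path is a starting point of its own. From that second zero, the same saddle point stands at a barrier in electronic energy above the minimum at the reactant end of the path at ωB97M-V/def2-TZVP//B3LYP-D3(BJ)/def2-SVP in the gas phase that comes to 34.3 kcal/mol.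

Now the level of theory, with the structures left untouched. Here, with the saddle point and the minima on both sides kept as optimised at B3LYP-D3(BJ)/def2-SVP, the barrier in electronic energy above the reactant at its lowest located minimum in the gas phase comes to 29.0 kcal/mol at B3LYP-D3(BJ)/def2-SVP, 27.9 kcal/mol at B3LYP-D3(BJ)/def2-TZVP, 32.0 kcal/mol at PBE0-D3(BJ)/def2-TZVP, 36.0 kcal/mol at ωB97X-D/def2-SVP and 34.4 kcal/mol at ωB97M-V/def2-TZVP.

The reference for each of the following comparisons is the level of the geometries themselves. In the first comparison, set against B3LYP-D3(BJ)/def2-SVP, B3LYP-D3(BJ)/def2-TZVP//B3LYP-D3(BJ)/def2-SVP lowers the barrier, counted from the reactant at its lowest located minimum, by 1.1 kcal/mol, both in electronic energy in the gas phase. In the second, set against B3LYP-D3(BJ)/def2-SVP, PBE0-D3(BJ)/def2-TZVP//B3LYP-D3(BJ)/def2-SVP raises the barrier, counted from the reactant at its lowest located minimum, by 3.0 kcal/mol, both in electronic energy in the gas phase. In the third, set against B3LYP-D3(BJ)/def2-SVP, ωB97X-D/def2-SVP//B3LYP-D3(BJ)/def2-SVP raises the barrier, counted from the reactant at its lowest located minimum, by 7.1 kcal/mol, both in electronic energy in the gas phase.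

Where, then, does the step lead? The ring opening has a reaction energy of 5.4 kcal/mol in electronic energy between the minima at the two ends of the path at ωB97M-V/def2-TZVP//B3LYP-D3(BJ)/def2-SVP in the gas phase. It also has a reaction energy of -1.3 kcal/mol in electronic energy between the minima at the two ends of the path at B3LYP-D3(BJ)/def2-SVP in the gas phase.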